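`COc1cccc(/[N:9]=[C:1](\C)[N-:6][N+:3]#[C:8]C)c1`

Which bonds have to be made and broken here, with C8-N9 as the one to look for? Read the step as drawn: `COc1cccc(/[N:9]=[C:1](\C)[N-:6][N+:3]#[C:8]C)c1>>COc1cccc(-[n:9]2[c:8](C)[n:3][n:6][c:1]2C)c1`. As drawn, from left to right, this step is a ring closure of an N-imidoyl nitrile imine to a 4H-1,2,4-triazole.

What does the reactant hold? Start at the aryl end. N9 carries a benzene ring with a methoxy group meta to it, and N9 is doubly bonded to C1. C1 bears a methyl group and has a single bond to N6. N6 has the formal negative charge and a single bond to N3. N3 has the formal positive charge and a triple bond to C8, and C8 bears a methyl group of its own.

Where are the two partners of the new bond? They are N9 and C8, the two ends of the chain you have just walked. C8-N9 forms, and the drawing marks no bond as broken outright. What changes, then, among the bonds that stay? Write the product with localised bonds and you can read it off. C1-N9 drops to a single bond. N6-C1 rises to a double bond. C8-N3, a triple bond in the reactant, is a double bond in the product. The product is a five-membered ring of three nitrogens and two carbons, with N9 bonded to the benzene ring, C1 and C8. Does it carry formal charges? It carries none.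

All barriers rest on electronic energies from B3LYP-D3(BJ)/def2-SVP; nothing was optimised in a solvent model: the gas-phase geometries are kept, and the energy in such a model is computed on them as they are; the zero of every barrier is the reactant at its lowest located minimum. From the gas phase to a conductor-like polarizable continuum model of toluene this step's barrier goes from 5.0 kcal/mol to 5.5 kcal/mol; that makes a shift of +0.5 kcal/mol. With 44 steps of this class counted, the shift of the barrier has +0.5 kcal/mol as its median and +0.2 kcal/mol to +0.8 kcal/mol as the span of eight in ten; this step, itself counted, lies within that span. When a further step of the class is taken up, the estimate of the barrier in the conductor-like model of toluene is the value in the gas phase plus 0.5 kcal/mol, the margin being 0.3 kcal/mol (so far does the span reach from its median); such a margin leaves the continuum model's own error aside; more than half of the median shift is margin here (0.3 kcal/mol of 0.5 kcal/mol): the direction carries to a further step, the size much less so. For the step at hand, 5.0 kcal/mol plus 0.5 kcal/mol gives 5.5 kcal/mol, the very value computed in the conductor-like model of toluene, to the tenth; had nothing been added, 0.5 kcal/mol would lie between the two.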